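Take the step as drawn, and read off the groups on its reacting atoms: `[H]/N=[C:6](\N)[N:7](N)N/[CH:8]=[N:4]\C>>[H]/N=[C:6](\N)[N:4](C)[CH:8]1N[N:7]1N`. The steps classed with this one are steps that start from one molecule, taken from a public data set and computed anew; they share one pattern of bonds with it: two carbon-nitrogen bonds form, a carbon-nitrogen bond breaks and a carbon-nitrogen double bond becomes a single bond. The class takes in which changing bonds share an atom and leaves out all else in a structure; in size the members go up to 10 non-hydrogen atoms.

What sits on C6? You find an imino group, an amino group and N7. And what does N7 carry besides C6? It has an amino group of its own and a linking nitrogen with one hydrogen, and that linking nitrogen leads on to C8. C8 bears one hydrogen and is doubly bonded to N4, and N4 carries a methyl group. All of this is one open-chain molecule.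

Which bonds change? N7-C8 forms and C6-N4 forms, while N7-C6 breaks and C8-N4 drops to a single bond. At the saddle point, you can picture the reacting atoms N7, C8, N4 and C6 as a ring of four atoms.

What is new in the product? A three-membered ring now joins C8, N7 and the linking nitrogen, with C8 bearing N4 and its hydrogen, and N7 bearing its amino group. N4 now bears C6, C8 and the methyl group, and C6 bears N4 in place of N7.

The two barriers told here count from the minimum at the reactant end of the path; in this class one molecule passes through the saddle point; all at B3LYP-D3(BJ)/def2-SVP in the gas phase, the geometries and harmonic frequencies too. No vibration is ever at rest; what all of them keep at absolute zero is the zero-point energy, and its change enters the barrier. A correction of -1.0 kcal/mol leads from this step's barrier of 70.2 kcal/mol in electronic energy to 69.2 kcal/mol with zero-point energy. 97 steps counted for the class: a median correction of -1.9 kcal/mol, four in five between -3.4 kcal/mol and -1.0 kcal/mol; this step's correction lies at the upper end of that range. A margin of 1.5 kcal/mol around the electronic barrier less 1.9 kcal/mol took in at least four in five of these steps: keep it for a further step. 70.2 kcal/mol less 1.9 kcal/mol leaves 68.3 kcal/mol; computed: 69.2 kcal/mol; the gap, 0.9 kcal/mol, lies inside the margin.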